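`O=[C:4]1[O:3][CH2:9][CH:8]=[CH:1][C@H:2]1c1ccco1>>O=[C:4]=[O:3].c1coc(/[CH:2]=[CH:1]/[CH:8]=[CH2:9])c1`

`O=[C:4]1[O:3][CH2:9][CH:8]=[CH:1][C@H:2]1C1CC1>>O=[C:4]=[O:3].C1CC1/[CH:2]=[CH:1]/[CH:8]=[CH2:9]`

As drawn, from left to right, either reaction is a retro-hetero-Diels-Alder loss of carbon dioxide from a 3,6-dihydro-2-pyranone to a diene.

The single change between the two structures is the group on C2: a 2-furyl group in the 2-furyl member, a cyclopropyl group in the cyclopropyl member. Each reactant is a six-membered cyclic ester whose ring runs C2, C4, O3, C9, C8, C1 and back to C2. C4 is the carbonyl carbon, O3 the ring oxygen, C9 a methylene carbon, and C8 and C1 are the two carbons of the ring double bond. C2 stands between C1 and C4 and carries one hydrogen beside its group. In both members two ring bonds break, C2-C4 and C9-O3, and no pair of atoms that was apart in the reactant becomes bonded. C2-C1, C8-C9 and O3-C4 each rise to a double bond, and C1-C8 drops to a single bond. The changed group stands directly on C2, an atom that loses its bond to C4. The products are carbon dioxide, built from C4, O3 and the carbonyl oxygen, and a diene with the chain C2, C1, C8, C9, which bears the changed group on C2 and ends in a methylene group at C9.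

A barrier means, for both members, the height above the reactant at its lowest located minimum; the numbers compared are electronic energies in the gas phase; no structure is optimised anew for either level: the geometries are those of B3LYP-D3(BJ)/def2-SVP; which barrier is the lower is said only for gaps over 1.0 kcal/mol. At B3LYP-D3(BJ)/def2-SVP, the 2-furyl member has a barrier of 36.4 kcal/mol and the cyclopropyl member one of 38.8 kcal/mol; the gap is 2.4 kcal/mol, and the lower barrier is the 2-furyl member's. The 2-furyl member's barrier stands at 34.1 kcal/mol and the cyclopropyl member's at 36.3 kcal/mol at B3LYP-D3(BJ)/def2-TZVP; between the two lies a gap of 2.2 kcal/mol, the 2-furyl member being the lower. The change from B3LYP-D3(BJ)/def2-SVP to B3LYP-D3(BJ)/def2-TZVP moves the 2-furyl member's barrier by -2.3 kcal/mol and the cyclopropyl member's by -2.5 kcal/mol; the gap, the cyclopropyl member's barrier less the 2-furyl member's, goes from +2.4 kcal/mol to +2.2 kcal/mol: a move of 0.2 kcal/mol. Among 387 counted pairs that 306 reactions of the class form, 3.0 kcal/mol is the median size of a barrier's move and 0.4 kcal/mol that of a gap's; eight of ten gaps move by 0.8 kcal/mol or less; of the 267 pairs whose gap is called at B3LYP-D3(BJ)/def2-SVP, the order at B3LYP-D3(BJ)/def2-TZVP is the same in 244, the reverse in none and too close to call in 23; this pair is among those counted. As for a further pair of this class, the gap at B3LYP-D3(BJ)/def2-TZVP is usually found within 0.8 kcal/mol of the gap at B3LYP-D3(BJ)/def2-SVP; the barriers themselves move at least twice as far: 3.0 kcal/mol in the median against 0.4 kcal/mol; these numbers leave aside how near either level comes to the truth. Here the gap moves by 0.2 kcal/mol, which is within the allowance of 0.8 kcal/mol; and the order stands: the lower barrier is the 2-furyl member's at B3LYP-D3(BJ)/def2-SVP and at B3LYP-D3(BJ)/def2-TZVP.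

How often such an estimate holds was counted on some computed cases of the class; for further cases it may hold less often.

With the geometries unchanged, a better level, ωB97M-V/def2-TZVP, gives barriers of 42.9 kcal/mol for the 2-furyl member and 44.3 kcal/mol for the cyclopropyl member.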